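Student: How close can somebody come to this transition state with nothing but the structures in hand?

Tutor: Let us take it slowly, beginning with what the forecaster had in view. It could see the drawn reaction: `C[C:3](c1ccc(Cl)cc1)=[CH2:7].C[C:9](=[O:5])[O:6][OH:1]>>C[C@:3]1(c2ccc(Cl)cc2)[CH2:7][O:1]1.C[C:9]([OH:5])=[O:6]`. It could see which bonds change, and it knew what was being asked. What it could not see was any number from the calculation, neither a length nor an energy.

The step drawn here, read from left to right, is an epoxidation of an alkene by a peracid (the Prilezhaev reaction). Partner A is `[CH2:7]=[C:3](C)c1ccc(Cl)cc1`, which bears C3 and C7, and partner B is `C[C:9](=[O:5])[O:6][OH:1]`, which bears O1, O5, O6, C9 and H1. Read the drawing with me. In partner A, C3 carries the methyl group and the para-chlorophenyl ring, and a double bond joins it to the methylene end C7. In partner B, O1 is the end oxygen of the peroxide chain: it bears H1 and is bound to O6, and O6 is bound to C9, which carries a methyl group and the doubly bonded O5. Three bonds form, namely C7-O1, C3-O1 and H1-O5, and two break, namely O1-H1 and O1-O6.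

Now follow the forecaster's thinking. The forecaster reasoned that the aryl ring and the methyl group would make this alkene more nucleophilic than an unsubstituted one. The forecaster thought that the para chlorine would temper this effect a little. The forecaster expected the electrophilic oxygen to attack readily, and it reasoned that the activation should keep the barrier down. The forecaster concluded that the activated alkene should give an early transition state. The forecaster expected O1-O6 to be stretched only moderately at that point. The forecaster pictured H1 as still sitting on O1, with its contact to O5 merely tightened.

Now we can open the calculation, beginning with the peroxide bond. The optimised structures give it an O1-O6 distance of 1.43 Å at the reactant end of the path and an O1-O6 distance of 1.83 Å at the transition state. The forecast of 1.87 Å for O1-O6 was 0.04 Å too long, which counts as a hit.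

The migrating hydrogen comes next, and the saddle point has an H1-O5 distance of 1.67 Å. The forecast of 1.78 Å for H1-O5 was 0.11 Å too long. Its old bond to O1 appears with an O1-H1 distance of 0.99 Å at the reactant end of the path and an O1-H1 distance of 1.00 Å at the transition state. The two carbon-oxygen contacts complete the geometry: C7-O1 at the transition state, 1.96 Å, is shorter than C3-O1, 2.33 Å.

How high does the path climb to reach this geometry? Here we need our convention: the level is ωB97M-V/def2-TZVP//B3LYP-D3(BJ)/def2-SVP in the gas phase and the energies are given in electronic energy, unless something else is named; a barrier is counted from the separated molecules. Let us look at the whole step before the climb, and it comes with a reaction energy in electronic energy between the separate, relaxed molecules of the two sides at ωB97M-V/def2-TZVP//B3LYP-D3(BJ)/def2-SVP in the gas phase that comes to -50.6 kcal/mol. Next, split the climb into the cost of distorting each partner and the interaction between them. The 2.0 kcal/mol of electronic energy to distort partner A, the 25.5 kcal/mol of electronic energy to distort partner B and the electronic interaction energy of -17.2 kcal/mol between them add up to the barrier of 10.3 kcal/mol in electronic energy above the separated molecules at B3LYP-D3(BJ)/def2-SVP in the gas phase. The electronic distortion energy of partner B at B3LYP-D3(BJ)/def2-SVP in the gas phase, 25.5 kcal/mol, is larger than that of partner A, 2.0 kcal/mol. The calculation's main value for the step is a barrier of 22.8 kcal/mol in electronic energy above the separated molecules at ωB97M-V/def2-TZVP//B3LYP-D3(BJ)/def2-SVP in the gas phase. The blind forecast of 14.0 kcal/mol for the barrier in electronic energy above the separated molecules at ωB97M-V/def2-TZVP//B3LYP-D3(BJ)/def2-SVP in the gas phase was 8.8 kcal/mol too low.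

One question remains: how does the saddle point look in terms of the bonds themselves? For this we need one more convention: bond orders are Wiberg bond orders in the IAO basis and charges are IAO charges, at B3LYP-D3(BJ)/def2-SVP. Which way does charge travel between the partners? Begin with the frontier orbitals: the gap from the HOMO of partner A to the LUMO of partner B at B3LYP-D3(BJ)/def2-SVP, 5.8 eV, is smaller than the gap from the HOMO of partner B to the LUMO of partner A at B3LYP-D3(BJ)/def2-SVP, 6.6 eV. At the saddle point, partner A has given up 0.32 e of charge at the transition state, and partner B has taken up 0.32 e of charge at the transition state. Within partner B, the atom to watch is the peroxide oxygen that is joined to the acetyl group, with O6 with a charge of -0.16 e at the reactant end of the path and O6 with a charge of -0.33 e at the transition state.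

Now take the bonds one at a time. On the carbon side, C7-O1 stands at 41% of its change in bond order, and C3-O1 stands at 19% of its change in bond order. On the peroxide side, O1-O6 stands at 47% of its change in bond order. For the hydrogen, H1-O5 stands at 10% of its change in bond order, and O1-H1 stands at 7% of its change in bond order. The path has a single stage. On average the several forming and breaking bonds stand at 25% of their change in bond order at the transition state. The blind forecast that the transition state would be early holds: this is an early transition state.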